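In `N#C[C:5]1=[C:7](c2ccccc2F)[C@@H:1]2O[C@H:3]1[CH:4]=[CH:9]2` an oxygen atom bridges C1 and C3, and two two-carbon bridges span the same pair of carbons. The bridge of C5 and C7 is a double bond that bears the cyano group on C5 and the fluorophenyl group on C7. The bridge of C4 and C9 is a double bond with one hydrogen on each carbon and no other group. C1 is bonded to C7 and C9, and C3 to C5 and C4, so each two-carbon bridge is held by two single bonds to these bridgehead carbons.

Two paths start from this molecule. One path is `N#C[C:5]1=[C:7](c2ccccc2F)[C@@H:1]2O[C@H:3]1[CH:4]=[CH:9]2>>N#C[C:5]#[C:7]c1ccccc1F.o1[cH:1][cH:9][cH:4][cH:3]1`. In it C1-C7 and C3-C5 break, the substituted bridge leaves as the alkyne `N#CC#Cc1ccccc1F`, and the oxygen stays with C1, C3, C4 and C9 in furan, `c1ccoc1`. The rival path is `N#C[C:5]1=[C:7](c2ccccc2F)[C@H:1]2O[C@@H:3]1[CH:4]=[CH:9]2>>N#C[c:5]1[c:7](-c2ccccc2F)[cH:1]o[cH:3]1.[CH:9]#[CH:4]`. Here C1-C9 and C3-C4 break, the bare bridge leaves as acetylene, `C#C`, and the oxygen stays with C1, C3, C5 and C7 in the substituted furan `N#Cc1cocc1-c1ccccc1F`. The reactants drawn for the two paths are mirror images, but either enantiomer can take either path.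

The forecaster reasoned that the cyano group and the aryl ring should delocalize the electron density that would build up at the carbons where bonds are breaking. It reasoned that the departing alkyne would be in conjugation with both groups and that this conjugation should already lower the transition state. The bonds to C4 and C9 were expected to get no such help, and acetylene was expected to be a poorly stabilized fragment. The forecaster judged that the path losing the substituted bridge would have the lower barrier and that the gap between the two would be clear.

Energies are given in electronic energy at ωB97M-V/def2-TZVP//B3LYP-D3(BJ)/def2-SVP in the gas phase, unless something else is named, and a barrier is counted from the reactant at its lowest located minimum. The blind forecast that the loss of more substituted bridge path would have the lower barrier holds: the barrier in electronic energy above the reactant at its lowest located minimum at ωB97M-V/def2-TZVP//B3LYP-D3(BJ)/def2-SVP in the gas phase on the loss of less substituted bridge path, 43.1 kcal/mol, is higher than that on the loss of more substituted bridge path, 40.1 kcal/mol. As for the size of the separation, the blind forecast of 7.0 kcal/mol for the gap by which the loss of more substituted bridge path would lie below the other, both barriers taken in electronic energy above the reactant at its lowest located minimum at ωB97M-V/def2-TZVP//B3LYP-D3(BJ)/def2-SVP in the gas phase, came out 4.0 kcal/mol too large.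

Between the two saddle points, the barrier in electronic energy above the reactant at its lowest located minimum at ωB97M-V/def2-TZVP//B3LYP-D3(BJ)/def2-SVP in the gas phase of the loss of more substituted bridge path lies 3.0 kcal/mol below that of the loss of less substituted bridge path. The loss of more substituted bridge path is favoured over the loss of less substituted bridge path, of the paths computed.

The geometries of the two saddle points come next, then the distribution of charge over their atoms. The charges are IAO charges and the bond orders are of Wiberg's kind, in the IAO basis, at B3LYP-D3(BJ)/def2-SVP. On the path that releases the alkyne with its two groups, C1-C7 at the transition state of the loss of more substituted bridge path, 2.08 Å, is shorter than C3-C5, 2.26 Å. On the path that releases acetylene, C1-C9 at the transition state of the loss of less substituted bridge path, 2.16 Å, and C3-C4, 2.16 Å, are about the same, and C1-C9 and C3-C4 are about equally far along at the transition state of the loss of less substituted bridge path. Seen along the whole course of each path, the transition state is late in both paths.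

On the departing bridge of the substituted path, the saddle point places -0.12 e on C5 at the transition state of the loss of more substituted bridge path and -0.01 e on C7. On the bare bridge, the calculation places -0.21 e on C4 at the transition state of the loss of less substituted bridge path and -0.20 e on C9. At the bridgehead carbons, the two paths are about the same in the charge on C1 and the charge on C3, all at the transition state.

Turning to the separated products, the reaction energy in electronic energy between the separate, relaxed molecules of the two sides at ωB97M-V/def2-TZVP//B3LYP-D3(BJ)/def2-SVP in the gas phase on the loss of less substituted bridge path, 19.6 kcal/mol, and that on the loss of more substituted bridge path, 19.0 kcal/mol, are about the same. For the two saddle points once more, the barrier in electronic energy above the reactant at its lowest located minimum at B3LYP-D3(BJ)/def2-SVP in the gas phase on the loss of more substituted bridge path, 32.8 kcal/mol, is lower than that on the loss of less substituted bridge path, 39.1 kcal/mol.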